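In `CC[C:3]#[N+:7][N-:9]C.FC[C:5]#[CH:6]>>CC[c:3]1[n:7][n:9](C)[cH:6][c:5]1CF`, C3 carries an ethyl group and N9 a methyl group, with N7 between them, a formal plus charge on N7 and a formal minus charge on N9. In the other molecule, a triple bond joins C5, which carries a fluoromethyl group, to C6, which carries a hydrogen. The step drawn here, read from left to right, is a 1,3-dipolar cycloaddition of a nitrile imine to an alkyne. Bonds C3-C5 and N9-C6 form, and the ring drawn on the right has five atoms: C3, N7, N9, C6 and C5.

How easily should this go? The forecaster reasoned that the fluoromethyl group would slightly lower the orbital energies of the alkyne. It reasoned that this would help C3 engage C5, so the barrier should sit a bit below that of an unactivated alkyne. The forecaster judged that the dipole would be reactive and high in energy. The ethyl and methyl groups were expected to add little cost.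

What should the step release? The forecaster reasoned that two pi bonds would be traded for two sigma bonds. It expected the charge-separated dipole to be consumed and an aromatic ring to form, and it concluded that the reaction energy should be negative.

How high is the saddle point? Unless something else is named, an energy here is an electronic energy at ωB97M-V/def2-TZVP on geometries from B3LYP-D3(BJ)/def2-SVP in the gas phase and a barrier is counted from the separated molecules. The calculation finds a 5.0 kcal/mol barrier at ωB97M-V/def2-TZVP//B3LYP-D3(BJ)/def2-SVP in the gas phase, in electronic energy, above the separated molecules. The blind forecast of 12.0 kcal/mol for the barrier in electronic energy above the separated molecules at ωB97M-V/def2-TZVP//B3LYP-D3(BJ)/def2-SVP in the gas phase proved 7.0 kcal/mol too high.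

What does that barrier become in other kinds of energy? Zero-point energy brings a 5.9 kcal/mol barrier at ωB97M-V/def2-TZVP//B3LYP-D3(BJ)/def2-SVP in the gas phase, in electronic energy with zero-point energy, above the separated molecules. Enthalpy comes to a 5.5 kcal/mol barrier at ωB97M-V/def2-TZVP//B3LYP-D3(BJ)/def2-SVP in the gas phase, in enthalpy, above the separated molecules. Free energy with harmonic vibrations reaches an 18.0 kcal/mol barrier at ωB97M-V/def2-TZVP//B3LYP-D3(BJ)/def2-SVP in the gas phase, in free energy (harmonic, 1 atm), above the separated molecules. The treatment of low modes after Grimme gives each vibration an entropy between that of a harmonic oscillator and that of a free rotor, the closer to the rotor the softer the vibration, while zero-point energy and enthalpy stay harmonic. That treatment yields an 18.5 kcal/mol barrier at ωB97M-V/def2-TZVP//B3LYP-D3(BJ)/def2-SVP in the gas phase, in free energy (low modes after Grimme, 1 atm), above the separated molecules. On the molar standard state it has a 16.6 kcal/mol barrier at ωB97M-V/def2-TZVP//B3LYP-D3(BJ)/def2-SVP in the gas phase, in free energy (low modes after Grimme, 1 M), above the separated molecules. The harmonic counterpart there is a 16.1 kcal/mol barrier at ωB97M-V/def2-TZVP//B3LYP-D3(BJ)/def2-SVP in the gas phase, in free energy (harmonic, 1 M), above the separated molecules.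

Where does the step lead? The path ends with a reaction energy of -110.7 kcal/mol at ωB97M-V/def2-TZVP//B3LYP-D3(BJ)/def2-SVP in the gas phase, in electronic energy, between the minima at the two ends of the path. A second figure is a reaction energy of -108.4 kcal/mol at B3LYP-D3(BJ)/def2-SVP in the gas phase, in electronic energy, between the minima at the two ends of the path. A third figure is a reaction energy of -116.1 kcal/mol at ωB97M-V/def2-TZVP//B3LYP-D3(BJ)/def2-SVP in the gas phase, in electronic energy, between the separate, relaxed molecules of the two sides. The blind forecast of -75.0 kcal/mol for the reaction energy in electronic energy between the separate, relaxed molecules of the two sides at ωB97M-V/def2-TZVP//B3LYP-D3(BJ)/def2-SVP in the gas phase proved 41.1 kcal/mol too high.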